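`COC[N:5]=[N+:4]=[N-:2].CO[C:1](C)=[CH2:6]`

How high is the barrier of this step, when one and the same saddle point can be quoted as several correct numbers?

At the transition state the reacting atoms N5, N4, N2, C1 and C6 form a ring of five atoms, in the reaction `COC[N:5]=[N+:4]=[N-:2].CO[C:1](C)=[CH2:6]>>COC[N:5]1[N:4]=[N:2][C@:1](C)(OC)[CH2:6]1`. The step drawn here, read from left to right, is a 1,3-dipolar cycloaddition of an azide to an alkene. N5 bears the methoxymethyl group, C1 bears a methyl and a methoxy group, and C6 is the methylene end. As drawn, N5-C6 forms, N2-C1 forms, N5-N4 drops to a single bond and C6-C1 drops to a single bond. Which kind of energy does a barrier for these changes mean, and from which zero is it counted?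

Unless something else is named, barriers are counted from the separated molecules and given in electronic energy, in the gas phase, at ωB97M-V/def2-TZVP//B3LYP-D3(BJ)/def2-SVP. The calculation arrives at a 26.3 kcal/mol barrier at ωB97M-V/def2-TZVP//B3LYP-D3(BJ)/def2-SVP in the gas phase, in electronic energy, above the separated molecules.

Zero-point energy is the vibrational energy that every molecule retains in its lowest vibrational state. With that term the step has a 27.3 kcal/mol barrier at ωB97M-V/def2-TZVP//B3LYP-D3(BJ)/def2-SVP in the gas phase, in electronic energy with zero-point energy, above the separated molecules. Enthalpy is the next term, and the step shows a 26.6 kcal/mol barrier at ωB97M-V/def2-TZVP//B3LYP-D3(BJ)/def2-SVP in the gas phase, in enthalpy, above the separated molecules. Free energy comes next, with a 40.7 kcal/mol barrier at ωB97M-V/def2-TZVP//B3LYP-D3(BJ)/def2-SVP in the gas phase, in free energy (harmonic, 1 atm), above the separated molecules. The treatment of low modes is a further choice, and it brings a 40.9 kcal/mol barrier at ωB97M-V/def2-TZVP//B3LYP-D3(BJ)/def2-SVP in the gas phase, in free energy (low modes after Grimme, 1 atm), above the separated molecules. The standard state is the final choice, where the step has a 38.8 kcal/mol barrier at ωB97M-V/def2-TZVP//B3LYP-D3(BJ)/def2-SVP in the gas phase, in free energy (harmonic, 1 M), above the separated molecules. Both choices made at once give a 39.0 kcal/mol barrier at ωB97M-V/def2-TZVP//B3LYP-D3(BJ)/def2-SVP in the gas phase, in free energy (low modes after Grimme, 1 M), above the separated molecules.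

From where, then, does the climb start? The two partners can meet before they react. Counted from that encounter, the step has a 26.8 kcal/mol barrier at ωB97M-V/def2-TZVP//B3LYP-D3(BJ)/def2-SVP in the gas phase, in electronic energy, above the complex of the two partners. The free-energy count has a 30.1 kcal/mol barrier at ωB97M-V/def2-TZVP//B3LYP-D3(BJ)/def2-SVP in the gas phase, in free energy (harmonic, 1 M), above the complex of the two partners. The low-mode treatment brings a 28.8 kcal/mol barrier at ωB97M-V/def2-TZVP//B3LYP-D3(BJ)/def2-SVP in the gas phase, in free energy (low modes after Grimme, 1 M), above the complex of the two partners.

The optimised geometries carry energies of their own, and there the two zeros also stand apart. Counted from the complex of the two partners the barrier in electronic energy at B3LYP-D3(BJ)/def2-SVP in the gas phase is 3.2 kcal/mol higher than counted from the separated molecules. One caution: in a basis of this size each partner borrows the other's basis functions once the two are close, which lowers the complex and the transition state by a few kcal/mol against the separated molecules (basis-set superposition).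

Where does the step lead?

The step has a reaction energy of -21.1 kcal/mol at B3LYP-D3(BJ)/def2-SVP in the gas phase, in electronic energy, between the minima at the two ends of the path.

The path shows a reaction energy of -25.9 kcal/mol at ωB97M-V/def2-TZVP//B3LYP-D3(BJ)/def2-SVP in the gas phase, in electronic energy, between the minima at the two ends of the path.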